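Reading the drawing, `FC(F)(F)[C:2]#[N+:5][S-:6].COC[C:9]#[N:3]>>COC[c:9]1[s:6][n:5][c:2](C(F)(F)F)[n:3]1`: a trifluoromethyl group sits on C2 and a methoxymethyl group on C9, the two carbons that react.

The step drawn here, read from left to right, is a 1,3-dipolar cycloaddition of a nitrile sulfide to a nitrile.

Left side, two molecules. `FC(F)(F)[C:2]#[N+:5][S-:6]` is the nitrile sulfide: C2 is triple-bonded to N5, N5 carries the formal plus charge, and S6, bonded to N5, carries the formal minus charge. `COC[C:9]#[N:3]` is methoxyacetonitrile: its cyano group is C9 triple-bonded to N3, and the methylene group on C9 bears the methoxy oxygen. Right side, one neutral molecule, `COC[c:9]1[n:3][c:2](C(F)(F)F)[n:5][s:6]1`, a thiadiazole. Its ring is five-membered. The ring runs C9, S6, N5, C2, N3 and back to C9. Two bonds form. C2-N3 joins the carbon end of the nitrile sulfide to the nitrogen of the cyano group, and S6-C9 joins the sulfur end to the cyano carbon. No bond breaks outright as drawn. C2-N5 and N3-C9 are triple bonds on the left and ring bonds on the right. N3 and S6 carry no group of their own in the product: each has just its two ring neighbours.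

All energies are electronic energies in the gas phase; both levels are run on one set of geometries, from B3LYP-D3(BJ)/def2-SVP; each reaction energy is taken between the separate, relaxed molecules of the two sides. The reaction energy of this step is -55.9 kcal/mol at B3LYP/def2-SVP, -61.5 kcal/mol at B3LYP-D3(BJ)/def2-SVP, a shift of -5.6 kcal/mol. In this class, with 61 steps counted, the shift has a median of -7.0 kcal/mol, eight of ten from -7.8 kcal/mol to -5.9 kcal/mol; this step, one of those counted, lies over that span. On a further step of the class, take 7.0 kcal/mol off its reaction energy at B3LYP/def2-SVP to estimate the one at B3LYP-D3(BJ)/def2-SVP; the margin is 1.1 kcal/mol, that span's farthest reach from its median; that margin is on the change of level alone. Worked on this step, -55.9 kcal/mol less 7.0 kcal/mol makes -62.9 kcal/mol, where B3LYP-D3(BJ)/def2-SVP gives -61.5 kcal/mol; 1.4 kcal/mol apart, outside the margin.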